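Given `O=C=C(F)F` and `C#CCOC(=O)OC`, which way round can they join, and what does each way come to at its transition state?

Let us begin with what the two paths share. Both start from the same pair of molecules, `O=[C:6]=[C:3](F)F` and `COC(=O)OC[C:4]#[CH:9]`. In the ketene, C3 carries the two fluorines and is double-bonded to C6, the carbonyl carbon. In the alkyne, C4 and C9 are the two ends of the triple bond: C4 bears the methylene of the carbonate side chain, and C9 bears a single hydrogen. Each path joins the two ketene carbons to the two alkyne carbons, and the fork lies in which end meets which.

On the substituted carbon to carbonyl carbon path, the new bonds are C6-C4 and C3-C9: `O=[C:6]=[C:3](F)F.COC(=O)OC[C:4]#[CH:9]>>COC(=O)OC[C:4]1=[CH:9][C:3](F)(F)[C:6]1=O`. On the unsubstituted carbon to carbonyl carbon path, the new bonds are C6-C9 and C3-C4: `O=[C:6]=[C:3](F)F.COC(=O)OC[C:4]#[CH:9]>>COC(=O)OC[C:4]1=[CH:9][C:6](=O)[C:3]1(F)F`. Either way two bonds form and the product holds a four-membered ring. In both paths C3-C6 drops to a single bond, and C4-C9, drawn triple in the alkyne, is drawn double in the ring. Each product keeps the side chain on C4, the two fluorines on C3 and the carbonyl oxygen on C6. The two products differ in their connections: `COC(=O)OCC1=CC(F)(F)C1=O` has the carbonyl carbon bonded to the carbon with the side chain, whereas `COC(=O)OCC1=CC(=O)C1(F)F` has the difluorinated carbon in that place.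

That leaves some open questions. How far has each new bond come at each transition state? How high is each barrier, and how do the two compare? Do the two products differ in energy?

Let us take the bonds to begin with. By bond order is meant the Wiberg bond order in the IAO basis, at B3LYP-D3(BJ)/def2-SVP. Look at the substituted carbon to carbonyl carbon path. At its saddle point, C6-C4 has made 35% of its change in bond order at the transition state of the substituted carbon to carbonyl carbon path, and C3-C9 has made 11% of its change in bond order. Now look at the other path. There, C6-C9 has made 36% of its change in bond order at the transition state of the unsubstituted carbon to carbonyl carbon path, and C3-C4 has made 9% of its change in bond order.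

Next come the barriers. The setting, unless another is named: electronic energy, ωB97M-V/def2-TZVP//B3LYP-D3(BJ)/def2-SVP, the gas phase, with a barrier measured from the separated molecules. Setting the two paths side by side, from the substituted carbon to carbonyl carbon path to the unsubstituted carbon to carbonyl carbon path the barrier in electronic energy above the separated molecules at ωB97M-V/def2-TZVP//B3LYP-D3(BJ)/def2-SVP in the gas phase goes down by 1.1 kcal/mol, from 9.5 kcal/mol to 8.4 kcal/mol. The unsubstituted carbon to carbonyl carbon path is favoured over the substituted carbon to carbonyl carbon path, of the paths computed.

And the products? The reaction energy in electronic energy between the separate, relaxed molecules of the two sides at ωB97M-V/def2-TZVP//B3LYP-D3(BJ)/def2-SVP in the gas phase on the substituted carbon to carbonyl carbon path, -74.4 kcal/mol, and that on the unsubstituted carbon to carbonyl carbon path, -74.8 kcal/mol, are about the same.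

Now back to the two transition states, one question at a time. Where do they stand along their paths? The transition state is early in both paths. How do the two paths compare in the average progress of their new bonds? The mean share of their change in bond order that the two forming bonds have made at the transition state of the substituted carbon to carbonyl carbon path, 23%, and that at the transition state of the unsubstituted carbon to carbonyl carbon path, 22%, are about the same.

Which new bond has come further within each path? C6-C4 is further along than C3-C9 at the transition state of the substituted carbon to carbonyl carbon path. Likewise, at the transition state of the unsubstituted carbon to carbonyl carbon path, C3-C4 is less advanced than C6-C9.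

How evenly do the two new bonds grow in each case? The synchronicity is the measure for that, and the synchronicity at the transition state of the substituted carbon to carbonyl carbon path, 0.47, is larger than that at the transition state of the unsubstituted carbon to carbonyl carbon path, 0.40.

One further reading of the barriers comes from the method that gave the geometries. The barrier in electronic energy above the separated molecules at B3LYP-D3(BJ)/def2-SVP in the gas phase on the unsubstituted carbon to carbonyl carbon path, 2.6 kcal/mol, is lower than that on the substituted carbon to carbonyl carbon path, 4.7 kcal/mol.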